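What bonds change in the step `[N-:7]=[N+:1]=[O:4].CCC(=O)/[CH:6]=[CH:3]/C>>CCC(=O)[C@@H:6]1[O:4][N:1]=[N:7][C@H:3]1C`, and how high is its barrier? C6 carries a ketone carbonyl group, whose carbon also bears an ethyl group, and one hydrogen; C3 carries a methyl group and one hydrogen. A double bond joins these two carbons, and the carbonyl and methyl groups stand trans across it as drawn. In the other molecule, O4 and N7 are the two terminal atoms, both bound to N1; N1 bears a formal positive charge and N7 a formal negative charge. The step drawn here, read from left to right, is a 1,3-dipolar cycloaddition of nitrous oxide to an alkene. O4-C6 forms and N7-C3 forms in the same step. C6-C3 drops to a single bond, and O4-N1 drops to a single bond. The formal charges on N1 and N7 are gone in the product. New in the product is a five-membered ring: C6 now bears O4 beside its carbonyl group, C3 bears N7 beside its methyl group, and each is drawn as a stereocentre. Both barriers are electronic energies in the gas phase, counted from the separated molecules, on geometries from B3LYP-D3(BJ)/def2-SVP. 29.0 kcal/mol at B3LYP/def2-SVP, 23.8 kcal/mol at B3LYP-D3(BJ)/def2-SVP: this step's barrier moves by -5.2 kcal/mol between the two. In its class 284 steps are computed alike, median move -5.6 kcal/mol; eight of ten of those steps lie between -6.5 kcal/mol and -4.7 kcal/mol: this step lies inside that span. The class's median added to the barrier at B3LYP/def2-SVP estimates the barrier at B3LYP-D3(BJ)/def2-SVP for a next step computed alike, 0.9 kcal/mol being the allowance: no fewer than eight of ten counted steps lay within the allowance. If nothing is added, this step's barrier at B3LYP/def2-SVP is 5.2 kcal/mol off the one at B3LYP-D3(BJ)/def2-SVP; the class's median added gives a sum of 23.4 kcal/mol, 0.4 kcal/mol away: within the allowance. The 284 steps counted include this step.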